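The question is which bonds change as carbon monoxide leaves this small carbonyl compound, and how far the barrier of the step depends on the kind of calculation. The reaction as drawn is `C/N=[C:3](/N)[C:1](=[O:8])[C:4]#N>>[O+:8]#[C-:1].C/N=[C:3](/N)[C:4]#N`: the carbonyl carbon C1, double-bonded to O8, has two carbon neighbours, the cyano carbon C4 on one side and C3 on the other, and C3 bears an amino group and a double bond to a nitrogen that carries a methyl group. A carbon-carbon bond forms, two carbon-carbon bonds break and a carbon-oxygen double bond becomes a triple bond: this step and the other members of its class, steps that start from one molecule, taken from two public data sets and computed anew, share this pattern of bonds. For the class it counts which bonds change and which of them share an atom, nothing else in the molecule; no member has more than 10 non-hydrogen atoms. The reactant `C/N=[C:3](/N)[C:1](=[O:8])[C:4]#N` is an open chain in which C1 stands between the two carbons that become joined: C3 and C4 share no bond as drawn, and each is bonded to C1. C3-C1 breaks, C1-C4 breaks, and C3-C4 forms as a new bond. In the same step C1-O8 rises to a triple bond, and C1 and O8 leave as one molecule. At the saddle point the ring of reacting atoms has three members, C1, C3 and C4, and O8 lies outside it. New in the products are `[C-:1]#[O+:8]`, with a formal negative charge on C1 and a formal positive charge on O8, and `C/N=[C:3](/N)[C:4]#N`, in which C3 bears the cyano group directly through C3-C4. Gas phase, electronic energies, barriers from the minimum at the reactant end of the path; the geometries come from B3LYP-D3(BJ)/def2-SVP. From B3LYP/def2-SVP to B3LYP-D3(BJ)/def2-SVP this step's barrier goes from 70.4 kcal/mol to 69.4 kcal/mol: by -1.0 kcal/mol. Of its class 37 steps are computed alike: for them that move has a median of -0.8 kcal/mol, and eight of ten lie between -1.5 kcal/mol and 0.0 kcal/mol: this step lies inside that span. For a next step of this class computed alike: add the class's median to the barrier at B3LYP/def2-SVP and allow for 0.8 kcal/mol: in eight of ten or more of these steps the sum lay that near the barrier at B3LYP-D3(BJ)/def2-SVP. Left as it stands, this step's 70.4 kcal/mol at B3LYP/def2-SVP lies 1.0 kcal/mol from its barrier at B3LYP-D3(BJ)/def2-SVP; the sum with the median, 69.6 kcal/mol, is 0.2 kcal/mol off, within the allowance. This step is one of the 37 steps counted.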